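`CC(C)/[CH:6]=[S+:1]/[O-:4].C1CC1[CH:9]=[CH2:8]>>CC(C)[C@@H:6]1[S:1][O:4][CH2:8][C@H:9]1C1CC1`

`CC(C)/[CH:6]=[S+:1]/[O-:4].C1CC([CH:9]=[CH2:8])C1>>CC(C)[C@H:6]1[S:1][O:4][CH2:8][C@@H:9]1C1CCC1`

Taken from left to right as drawn, each of the two reactions is a 1,3-dipolar cycloaddition of a sulfine (a thiocarbonyl oxide) to an alkene.

The cyclopropyl member and the cyclobutyl member share the same left-hand partner, a sulfine: C6 carries an isopropyl group and one hydrogen and is doubly bonded to S1, and S1, formally positive, holds O4, formally negative. The other partner in each member is a monosubstituted alkene whose double bond joins C9 to the terminal methylene carbon C8. On the right-hand side of each member stands one product, a saturated five-membered ring of C6, S1, O4, C8 and C9, in which the formal charges are gone. Two bonds form in both reactions: C6-C9 and O4-C8. C6-S1 drops to a single bond, and C9-C8 drops to a single bond. The one group that is changed sits on C9: a three-membered carbocycle in the cyclopropyl member and a four-membered carbocycle in the cyclobutyl member, each joined through one of its ring carbons. On the left-hand side this group stands on an alkene carbon whose bonds change. On the right-hand side it stands on that same atom, C9, now a ring carbon bonded to C6 and C8. The group's own ring atoms carry none of the bonds that change.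

Neither the level nor the medium changes: each number is a reaction energy at B3LYP-D3(BJ)/def2-SVP in the gas phase; the structures of reactants and products were optimised once, at B3LYP-D3(BJ)/def2-SVP, and their harmonic frequencies come from that level too; one definition serves both members: right-hand side less left-hand side, taken between the separate, relaxed molecules of the two sides; which member has the lower, that is the more negative, reaction energy is said only for differences above 1.0 kcal/mol; a molecule's zero-point-corrected energy takes in, beside the electronic energy, the energy that its harmonic vibrations keep at absolute zero.

Taken in electronic energy, the reaction energy is -43.5 kcal/mol in the cyclopropyl member's case and -45.0 kcal/mol in the cyclobutyl member's; the two differ by 1.5 kcal/mol, with the cyclobutyl member the lower.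

The reaction energies in the zero-point-corrected energy are -38.5 kcal/mol (the cyclopropyl member) and -40.1 kcal/mol (the cyclobutyl member); the cyclobutyl member's reaction energy is the lower of the two, by 1.6 kcal/mol.

Run the cyclobutyl member's reaction forwards and the cyclopropyl member's backwards, on paper: the energy of that exchange is the cyclobutyl member's reaction energy less the cyclopropyl member's.

As the kind of energy changes, the cyclopropyl member's reaction energy shifts by +5.0 kcal/mol, the cyclobutyl member's by +4.9 kcal/mol: the difference goes from -1.5 kcal/mol to -1.6 kcal/mol, a change of 0.1 kcal/mol.

For 495 counted pairs from 378 reactions of the class, signs aside, the median is 4.8 kcal/mol for a reaction energy's shift and 0.2 kcal/mol for a difference's change, and 0.4 kcal/mol bounds the change in eight pairs out of ten; for the 384 pairs that can be ranked in electronic energy, the ranking in the zero-point-corrected energy is the same in 364, reversed in none and too close to call in 20; this pair is one of the pairs counted for the class.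

For a pair of the class that was not counted, the difference in the zero-point-corrected energy can be put equal to the one in electronic energy, a rule that is off by 0.4 kcal/mol or less eight times out of ten; the lower member stays the lower in 364 of 384 pairs that can be ranked; a difference changes by 0.2 kcal/mol in the median, a reaction energy on its own shifts by 4.8 kcal/mol: at least twice as much; whether the harmonic treatment is right in itself, these counts do not say.

In this pair the difference changes by 0.1 kcal/mol, within the rule's 0.4 kcal/mol; the ranking is the same both times: the cyclobutyl member lies lower in electronic energy and in the zero-point-corrected energy.

How often such an estimate holds was counted on some computed cases of the class; for further cases it may hold less often.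

A basis as small as def2-SVP describes oxidised sulfur poorly. With the geometries unchanged, a better level, ωB97M-V/def2-TZVP, gives electronic reaction energies of -35.2 kcal/mol for the cyclopropyl member and -36.3 kcal/mol for the cyclobutyl member.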